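`Clc1ccccc1/[CH:3]=[CH:2]\[CH2:6][O:1][C:4]#[N:7]>>Clc1ccccc1[C@H:3]([N:7]=[C:4]=[O:1])[CH:2]=[CH2:6]`

`CC(C)O/[CH:3]=[CH:2]\[CH2:6][O:1][C:4]#[N:7]>>CC(C)O[C@@H:3]([CH:2]=[CH2:6])[N:7]=[C:4]=[O:1]`

Read from left to right, both reactions drawn here are of one class: each is a [3,3]-sigmatropic rearrangement of an allylic cyanate or thiocyanate to an isocyanate or isothiocyanate.

One thing differs between the two starting materials: the group on C3, a 2-chlorophenyl ring in the 2-chlorophenyl member and an isopropoxy group, bound through its oxygen, in the isopropoxy member. The rest of the drawing is shared. Each molecule is an allylic cyanate: the methylene carbon C6 carries the oxygen O1, O1 is bonded to C4, and C4 holds N7 by a triple bond. C6 is also bonded to C2, and C2-C3 is the double bond of the allyl unit. In the 2-chlorophenyl member the chlorine stands on the ring carbon next to the one bonded to C3. In both reactions the new bond N7-C3 forms and O1-C6 breaks. C4-O1 rises to a double bond, C6-C2 rises to a double bond, C2-C3 drops to a single bond and N7-C4 drops to a double bond. At the transition state the reacting atoms form a ring of six: C3, C2, C6, O1, C4 and N7. The changed group sits directly on C3, an atom that gains a bond. Each product is an isocyanate, with C3 carrying N7, the changed group, a hydrogen and a vinyl group made of C2 and C6.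

Both levels use one set of geometries, optimised at B3LYP-D3(BJ)/def2-SVP; both members' barriers are counted from the reactant at its lowest located minimum; a gap is called only where it is larger than 1.0 kcal/mol; electronic energy and the gas phase apply to every barrier here.

The 2-chlorophenyl member comes to a barrier of 17.8 kcal/mol at B3LYP-D3(BJ)/def2-SVP, the isopropoxy member to one of 9.3 kcal/mol; the gap is 8.5 kcal/mol, and the lower barrier is the isopropoxy member's.

For the 2-chlorophenyl member the barrier at ωB97M-V/def2-TZVP is 23.3 kcal/mol, for the isopropoxy member it is 13.1 kcal/mol; the gap is 10.2 kcal/mol, and the lower barrier is the isopropoxy member's.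

With the change of level the 2-chlorophenyl member's barrier moves by +5.5 kcal/mol and the isopropoxy member's by +3.8 kcal/mol; the gap between the two, counted as the isopropoxy member's barrier less the 2-chlorophenyl member's, changes from -8.5 kcal/mol to -10.2 kcal/mol, by 1.7 kcal/mol.

Across 206 counted pairs of 148 reactions in this class, the median size of a barrier's move is 5.0 kcal/mol, that of a gap's move 0.7 kcal/mol; 1.5 kcal/mol or less is the move of eight gaps in ten; among the 141 pairs with a called gap at B3LYP-D3(BJ)/def2-SVP the order is the same at ωB97M-V/def2-TZVP for 126, the other way round for none and too close to call for 15; this pair is among those counted.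

Turning to a further pair of the class, take the gap at B3LYP-D3(BJ)/def2-SVP as the estimate of the gap at ωB97M-V/def2-TZVP, usually to within 1.5 kcal/mol; a single barrier is another matter: its median move, 5.0 kcal/mol, is at least twice the gap's, 0.7 kcal/mol; the 1.5 kcal/mol comes from the spread of the gaps' moves and says nothing of the error of either level.

For this pair the gap's move is 1.7 kcal/mol: beyond the 1.5 kcal/mol that covers eight cases of ten; and the order stands: the lower barrier is the isopropoxy member's at B3LYP-D3(BJ)/def2-SVP and at ωB97M-V/def2-TZVP.

How often such an estimate holds was counted on some computed cases of the class; for further cases it may hold less often.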